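`[CH:2]#[N+:3][NH-:7].C[CH:5]=[O:9]`

Which bonds among C2, N3, N7, C5 and O9 have to be made, and which broken? You can read them off the drawing: `[CH:2]#[N+:3][NH-:7].C[CH:5]=[O:9]>>C[C@@H:5]1[NH:7][N:3]=[CH:2][O:9]1`. The step drawn here, read from left to right, is a 1,3-dipolar cycloaddition of a nitrile imine to a carbonyl group. On the left you have two molecules. `[CH:2]#[N+:3][NH-:7]` is the nitrile imine, a chain of three heavy atoms: C2 at one end, N3 in the middle with the formal plus charge, and N7 at the other end with the formal minus charge. `C[CH:5]=[O:9]` is acetaldehyde, with its double bond C5-O9. On the right stands one molecule, `C[C@@H:5]1[NH:7][N:3]=[CH:2][O:9]1`, a neutral ring of five atoms. What is new there? C2-O9 forms, and N7-C5 forms. What is gone? No pair of atoms comes apart: C5-O9 drops to a single bond, and C2-N3, a triple bond on the left, is a double bond on the right. And what sits at the reacting atoms? C2 and N7 carry one hydrogen each, while C5 carries one hydrogen and the methyl group. In the product, C5 is drawn as a stereocentre of defined configuration. Geometries, harmonic frequencies and energies are all computed at B3LYP-D3(BJ)/def2-SVP in the gas phase; for both reaction energies the reactant side's energy is taken off the product side's: a difference between the separate, relaxed molecules of the two sides; the class is one in which two molecules become one; free energies are for ideal gases at 298.15 K, each species at 1 atm. For this step the calculation gives a reaction energy of -50.7 kcal/mol in electronic energy and of -32.0 kcal/mol in free energy: its correction is +18.7 kcal/mol. Two molecules end as one, so free motion has turned into vibration: the entropy term alone comes to +13.9 kcal/mol; the remaining +4.8 kcal/mol of the correction comes from zero-point energy and thermal enthalpy. Over all 22,021 computed steps in which two molecules become one, whatever their class, none larger than 28 non-hydrogen atoms, the correction has a median of +18.1 kcal/mol, and four in five lie between +16.1 kcal/mol and +19.7 kcal/mol; for a step whose class is not counted, that gives: electronic reaction energy plus 18.1 kcal/mol, margin 2.0 kcal/mol. That count is mostly of cycloadditions, though, and a whole class of any kind can lie outside its margin, often at about 15 kcal/mol. Among 67 counted steps of this class the median correction is +19.0 kcal/mol; +17.7 kcal/mol to +20.1 kcal/mol holds four in five; this step lies inside that range. The class's rule gives a further step's reaction energy in free energy as its electronic reaction energy plus 19.0 kcal/mol, give or take 1.3 kcal/mol, that range's farthest reach from its median; neither margin says how accurate a reaction energy is at this level: each measures the spread of the correction. For this step the coarser estimate is -32.6 kcal/mol, the computed value -32.0 kcal/mol: 0.6 kcal/mol away, inside the coarser rule's margin of 2.0 kcal/mol. With the class known, -50.7 kcal/mol plus 19.0 kcal/mol comes to -31.7 kcal/mol, which leaves 0.3 kcal/mol to the computed -32.0 kcal/mol, inside the class's margin of 1.3 kcal/mol; on this step the class's rule is the closer of the two.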